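Which bonds have to be made and broken in `C[C:3]1=[N:8][C@H:6](C)[CH2:5]1>>C[C:3](/[N:8]=[CH:6]/C)=[CH2:5]`? The step drawn here, read from left to right, is a four-electron ring opening of a 1-azetine. Follow the labels and you have the answer: C5-C6 breaks, and no bond forms between atoms that were unbonded. Three other bonds change their order: C5-C3 rises to a double bond, N8-C6 rises to a double bond, and C3-N8 drops to a single bond.

What are you starting from? Take the left-hand structure and walk round its ring. It has four members, three carbons and one nitrogen, in the sequence C3, N8, C6, C5. C3 and N8 share the ring's double bond, and C3 carries a methyl group outside the ring. N8 bears no hydrogen and has only its two ring neighbours. C6 is the stereocentre of the molecule: it carries one hydrogen and one methyl group, and it is joined to N8 and to C5. C5 is a methylene group, joined to C3 and to C6. Where does the bond that breaks lie? Go round the ring and you find C5-C6 across from the double bond between C3 and N8.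

And what is new on the right? The ring is gone, and you have an open chain with two double bonds. C5 is now a terminal methylene group. C6, with its hydrogen and its methyl group, is no longer a stereocentre, and as drawn that methyl group and C3 stand on opposite sides of the double bond to N8.

The geometries come from B3LYP-D3(BJ)/def2-SVP; the barriers, electronic energies in the gas phase, count from the reactant at its lowest located minimum. This step's barrier reads 33.3 kcal/mol at B3LYP-D3(BJ)/def2-SVP and 36.0 kcal/mol at ωB97M-V/def2-TZVP, a move by +2.7 kcal/mol. That move has a median of +3.7 kcal/mol in its class (328 steps computed alike) and runs from +2.7 kcal/mol to +5.3 kcal/mol in eight of ten: this step lies at the lower edge of that span. Add the class's median to a barrier at B3LYP-D3(BJ)/def2-SVP: in eight of ten or more of these steps the sum lay within 1.6 kcal/mol of the barrier at ωB97M-V/def2-TZVP; on a next step of the class allow for as much. Held against this step: the sum, 37.0 kcal/mol, lies 1.0 kcal/mol from the barrier at ωB97M-V/def2-TZVP, 36.0 kcal/mol: inside the allowance.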